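`O=[N+]([O-])c1ccc([C:5]2=[C:8](Cl)[C@H:6]3CC[C@@H:9]2[C:3]3=[O:7])cc1`

The bonds that have to be broken are C6-C3 and C9-C3, and the bonds to be made stand between atoms already joined in the reactant: `O=[N+]([O-])c1ccc([C:5]2=[C:8](Cl)[C@H:6]3CC[C@@H:9]2[C:3]3=[O:7])cc1>>[O+:7]#[C-:3].O=[N+]([O-])c1ccc([C:5]2=[CH:9]CC[CH:6]=[C:8]2Cl)cc1`. As drawn, from left to right, this step is a cheletropic loss of carbon monoxide from a cyclic ketone to a diene.

The reactant is a bridged bicyclic ketone. A six-membered carbon ring holds one double bond and is spanned across two opposite ring atoms by a single carbonyl carbon, which gives two five-membered rings as well. That carbonyl carbon is C3, doubly bonded to O7 and singly bonded to the two bridgehead carbons C6 and C9. Each bridgehead bears one hydrogen. C6 is bonded to C8, C9 is bonded to C5, and the ring double bond is C8-C5. C8 bears a chlorine atom, and C5 bears a phenyl ring with a nitro group at its para position. The remaining path from C6 to C9 runs through two methylene groups, and no bond there changes.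

C6-C3 and C9-C3 break, so C3 leaves the ring with O7 as its sole partner. C3-O7 is a double bond in the ketone and a triple bond in the product carbon monoxide, where C3 bears a formal negative charge and O7 a formal positive charge. In the other product the six-membered ring remains, with two new double bonds: C6-C8 rises to a double bond, C5-C9 rises to a double bond, and C8-C5 drops to a single bond. That single bond links the two double bonds of the diene, and its two carbons bear the chlorine atom and the aryl group.

In this class one molecule passes through the saddle point; level, geometries and harmonic frequencies: B3LYP-D3(BJ)/def2-SVP, gas phase; both barriers count from the reactant at its lowest located minimum. Vibrations keep half a quantum each even at absolute zero: the zero-point energy; its change on the way to the saddle point goes into the barrier. This reaction's barrier: 36.1 kcal/mol in electronic energy, 33.3 kcal/mol with zero-point energy; the correction is -2.8 kcal/mol. Over 383 counted reactions of the class: a median of -2.5 kcal/mol, -2.8 kcal/mol to -2.3 kcal/mol for four in five. A margin of 0.3 kcal/mol around the electronic barrier less 2.5 kcal/mol took in at least four in five of these reactions: keep it for a further reaction. Here: 33.6 kcal/mol with the median correction, 33.3 kcal/mol by the calculation: 0.3 kcal/mol apart, inside the margin.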